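In `[BH3-:6][NH3+:8].CCC(C)(C)[CH:1]=[O:3]>>[BH2:6][NH2:8].CCC(C)(C)[CH2:1][OH:3]` the formyl carbon C1 sits on a quaternary carbon bearing two methyl groups and an ethyl group; besides that neighbour, C1 carries one hydrogen and a double bond to O3. O3 bears nothing else. The other molecule is ammonia borane: B6 and N8 are joined, each carries three hydrogens, B6 has a formal negative charge and N8 a formal positive one. H6 is one of the hydrogens on B6, H8 one of those on N8. The hydrogen on boron goes to the carbonyl carbon: B6-H6 breaks and H6-C1 forms. The hydrogen on nitrogen goes to the carbonyl oxygen: H8-N8 breaks and H8-O3 forms. C1-O3 drops to a single bond, and the new alcohol has two hydrogens on C1 and one on O3. In the other product B6 and N8 bear two hydrogens each, and neither has a formal charge.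

This reaction's class has a card (a summary in numbers, counted over reactions of one class), which rests on 41 reactions of our own computing; each is, as drawn, a transfer of two hydrogens from an amine borane to a carbonyl group; they all pair ammonia borane with an aldehyde whose formyl group stands on a saturated carbon, or a ketone, or an amine borane with formaldehyde, an aldehyde whose formyl group stands on a saturated carbon, or a ketone; in all they have 8 to 11 non-hydrogen atoms. Electronic energies throughout, at ωB97M-V/def2-TZVP//B3LYP-D3(BJ)/def2-SVP in the gas phase; barriers are measured from the separated molecules. Eight of ten barriers of the card lie between 1.3 kcal/mol and 7.8 kcal/mol; the median is 3.4 kcal/mol. The card checks itself: one member is left out and estimated by the median of the rest, and so each in turn; the mean miss is 2.3 kcal/mol, and for 46% of the members the estimate comes within two kcal/mol. Left out in its turn, this reaction is given 3.4 kcal/mol. For this reaction the calculation gives a barrier of 4.0 kcal/mol. Against the card's middle eight tenths this barrier lies inside the span. The estimate is 0.6 kcal/mol too low; this miss is smaller than the card's mean error, 2.3 kcal/mol. At the saddle point, in eight of ten of the card's reactions H8-O3 measures between 1.31 Å and 1.44 Å; the card's estimate is 1.39 Å, the calculated length 1.35 Å; in eight of ten of the card's reactions H6-C1 measures between 1.37 Å and 1.42 Å; the card's estimate is 1.40 Å, the calculated length 1.41 Å; in eight of ten of the card's reactions H8-N8 measures between 1.11 Å and 1.18 Å; the card's estimate is 1.13 Å, the calculated length 1.15 Å; in eight of ten of the card's reactions B6-H6 measures between 1.35 Å and 1.38 Å; the card's estimate is 1.36 Å, the calculated length 1.36 Å.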